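The forecaster saw only the structures, the bonds that change, the level, the medium and the question; it saw no number from the calculation. The reaction as drawn is `CC[CH:1]=[N+:8]=[N-:6].c1coc([C:7]#[CH:5])n1>>CC[C@@H:1]1[N:8]=[N:6][C:7](c2ncco2)=[CH:5]1`. The step drawn here, read from left to right, is a 1,3-dipolar cycloaddition of a diazo compound to an alkyne. Partner A is `CC[CH:1]=[N+:8]=[N-:6]`, which bears C1, N6 and N8, and partner B is `[CH:5]#[C:7]c1ncco1`, which bears C5 and C7.

Reading the drawing, C1 and N6 are the two ends of the chain C1, N8, N6, while C5 and C7 are the two carbons of the triple bond. C7 carries the oxazole ring and C5 carries one hydrogen. C1-C5 and N6-C7 form, and a ring of five atoms closes: C1, N8, N6, C7, C5. In the drawn product, C1 is a ring carbon with the ethyl group and one hydrogen, C1-N8 has dropped from a double to a single bond, N8 and N6 are joined by a double bond, and C5 and C7 are joined by a double bond.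

The forecaster reasoned that C1 would be the nucleophilic end of the dipole and N6 the electrophilic end. It expected the oxazole ring to pull electron density out of the alkyne and make C5 the more electrophilic carbon. The forecaster judged that the conjugating ring would give the alkyne meaningful activation, and it reasoned from this to a figure for the barrier. It expected C1-C5 to lead, with that distance noticeably shorter than N6-C7 at the transition state. The forecaster pictured both new bonds as still long against their product values. It reasoned that a strongly exothermic step with such long bonds would have an early transition state.

Now the calculation. It locates a saddle point with a single imaginary frequency of 419i cm-1, and the path runs in one stage. The optimised structure has C1-C5 at 2.16 Å at the transition state; the forecast of 2.22 Å for C1-C5 is 0.06 Å longer than the calculated value and counts as a hit. The other new bond comes in with N6-C7 at 2.54 Å. The forecast of 2.55 Å for N6-C7 is 0.01 Å longer than the calculated value and counts as a hit. For comparison, the finished ring has C1-C5 at 1.49 Å at the product end of the path and N6-C7 at 1.44 Å.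

How far have the bonds come? The charges are IAO charges and the bond orders are of Wiberg's kind, in the IAO basis, at B3LYP-D3(BJ)/def2-SVP. The saddle point carries a bond order of 0.33 for C1-C5 at the transition state and a bond order of 0.17 for N6-C7. The framework of the two partners shows a bond order of 1.29 for C1-N8, a bond order of 2.51 for C5-C7 and a bond order of 2.32 for N8-N6. Counted as progress, C1-C5 has made 32% of its change in bond order, and N6-C7 has made 16% of its change in bond order. The two forming bonds have made 24% of their change in bond order on average. The blind forecast that the transition state would be early holds: the saddle point is early.

The motion across the saddle point can be read from the imaginary mode: of the stretching of the two forming bonds in the imaginary mode, C1-C5 makes up 73%. Between the two molecules, partner A has given up 0.18 e of charge at the transition state, and partner B has taken up 0.18 e of charge at the transition state.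

Now the energy of the step. Unless something else is named, an energy here is an electronic energy at ωB97M-V/def2-TZVP on geometries from B3LYP-D3(BJ)/def2-SVP in the gas phase, and a barrier is counted from the separated molecules. From one side of the step to the other, the calculation gives a reaction energy of -62.1 kcal/mol in electronic energy between the separate, relaxed molecules of the two sides at ωB97M-V/def2-TZVP//B3LYP-D3(BJ)/def2-SVP in the gas phase. The cost of the climb can be split into bending the partners and their attraction: the 12.8 kcal/mol of electronic energy to distort partner A, the 7.4 kcal/mol of electronic energy to distort partner B and the electronic interaction energy of -12.9 kcal/mol between them add up to the barrier of 7.3 kcal/mol in electronic energy above the separated molecules at B3LYP-D3(BJ)/def2-SVP in the gas phase. Keeping the structures of the saddle point and of the minima on both sides as B3LYP-D3(BJ)/def2-SVP gave them, the barrier in electronic energy above the separated molecules in the gas phase is 7.3 kcal/mol at B3LYP-D3(BJ)/def2-SVP, 6.0 kcal/mol at B3LYP-D3(BJ)/6-31G(d), 10.1 kcal/mol at M06-2X/6-311+G(d,p), 9.2 kcal/mol at M06-2X/6-31G(d) and 10.9 kcal/mol at ωB97M-V/def2-TZVP. The blind forecast of 13.0 kcal/mol for the barrier in electronic energy above the separated molecules at ωB97M-V/def2-TZVP//B3LYP-D3(BJ)/def2-SVP in the gas phase lies 2.1 kcal/mol over the calculated value.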